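Two drawings go up on the board today: `C[CH2:2][C:11](=O)[NH:5][CH:1]=[O:3]>>[O+:3]#[C-:1].C[CH3:2].O=[C:11]=[NH:5]` and `N[O:12][C:9](=O)C[C:7](=O)[CH:6]=O>>O=[C:9]1C[C:7]1=O.N[O:12][CH:6]=O`. We call them the first reaction and the second reaction, in that order, and we take our time over each.

Let us stand in front of the first reaction. What goes in is an imide: a nitrogen, N5, that keeps its hydrogen and carries two acyl groups. On one side of N5 sits C11, a carbonyl carbon that bears an ethyl group through the methylene carbon C2. On the other side sits C1, a formyl carbon with its double bond to O3 and its hydrogen H1. Reading along the chain, we pass the methyl carbon, C2, C11, N5 and C1. The remaining hydrogens sit on the ethyl group and on N5. On the right of the arrow we find carbon monoxide, ethane and isocyanic acid.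

Now we go bond by bond. C1-H1 breaks and C2-H1 forms: a hydrogen passes from the formyl carbon to the methylene carbon. C2-C11 breaks, and the ethyl group, now carrying H1, is ethane. N5-C1 breaks, and the formyl carbon parts from the nitrogen. C1 keeps O3 alone, and the pair is drawn with a triple bond, plus on oxygen and minus on carbon: that is the carbon monoxide. N5 and C11 stay bonded, and N5-C11 rises to a double bond. C11 keeps its oxygen, N5 keeps its hydrogen, and there stands the isocyanic acid. We count one bond that forms and three that break. In the calculation the transition state has five of the six named atoms in a ring, and a bond that changes lies outside it.

Each barrier is counted from the minimum at the reactant end of the path; all stand at ωB97M-V/def2-TZVP on geometries from B3LYP-D3(BJ)/def2-SVP in the gas phase. Temperature 298.15 K; zero-point and thermal terms from a frequency calculation at B3LYP-D3(BJ)/def2-SVP. The barrier of the first reaction, kind by kind, in kcal/mol: 96.7 (electronic energy), 90.5 (with zero-point energy), 91.0 (enthalpy), 90.0 (free energy, harmonic, 1 atm), 90.1 (free energy, low modes after Grimme, 1 M).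

Now the second reaction. What goes in is an open chain with an amino group at one end and a formyl group at the other. The amino group stands on O12, and O12 stands on the carbonyl carbon C9. C9 is bonded to a methylene carbon, that methylene carbon to the ketone carbon C7, and C7 to the formyl carbon C6. The hydrogens sit on the amino nitrogen, on the methylene carbon and on C6.

Here two bonds form and two break. C7-C6 breaks and C6-O12 forms: the formyl group trades C7 for O12 as its neighbour. C9-O12 breaks and C9-C7 forms, and C9, C7 and the methylene carbon close a ring of three carbons. Each of C9 and C7 keeps its carbonyl oxygen, and the ring is a dione. Beside it stands the other product: the amino group still on O12, and O12 now bonded to C6, which keeps its hydrogen and its oxygen. Every bond to hydrogen in this drawing stays where it is. In the calculation C9, C7, C6 and O12 make up the ring of the transition state.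

From electronic energy to free energy, the second reaction's barrier in kcal/mol reads 94.3 (electronic energy), 91.3 (zero-point energy added), 91.1 (enthalpy), 91.9 (free energy, harmonic, 1 atm), 91.7 (free energy, low modes after Grimme, 1 M). From 1 atm to 1 M neither free-energy barrier moves: in each reaction one species becomes one saddle point. What is left of the last step once the standard state is set aside, +0.1 in the first reaction and -0.2 kcal/mol in the second, is the low modes' treatment after Grimme.

Back at the board, we stand between the two drawings. Both are open chains of heavy atoms hung with carbonyl groups, and both carry a formyl group at one end. In the imide the nitrogen stands inside the chain, between the two carbonyl carbons, and its bonds are among those that change. In the other drawing the nitrogen sits at the end of the chain, an amino group that comes through untouched. The formyl carbon of the imide ends bare, stripped down to carbon monoxide, while the formyl carbon of the other drawing keeps its hydrogen and its oxygen and finds a new neighbour. The products differ too: a ring stands among those of the second reaction, and every product of the first reaction is open.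

With both drawings on the board, in the first reaction a hydrogen is among the atoms whose bonds form or break, in the second reaction none is; both start from one molecule and end as more than one; the two are paired because their electronic barriers lie within 5.0 kcal/mol, their heavy atoms within three, they share no molecule and are not of one class.

The first reaction's barrier is the higher by 2.4 kcal/mol in electronic energy and the lower by 1.6 kcal/mol in free energy (low modes after Grimme, 1 M): the two have changed places. Step by step, the first reaction's barrier less the second's changes by -3.2 with zero-point energy, by +0.7 on the way to enthalpy, by -1.8 on the way to free energy and by +0.3 kcal/mol in the last step; a plus raises the first reaction's barrier against the second's. No other step moves the gap as far as zero-point energy does; among pairs of this kind (a hydrogen at the changing bonds in one reaction alone; both from one molecule to more than one) chosen as this one is, computed alike, in which one step leads at all, it is that step in 81 of every 100; zero-point energy and the step to enthalpy pull against each other. Zero-point energy shifts the first reaction's barrier by -6.2 and the second reaction's by -3.0 kcal/mol; the lower of the two steps is the first reaction's.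

In the imide, C1-H1 ties the formyl carbon to its hydrogen, on the other side of N5 from the ethyl group.

The drawings show seven bonds to hydrogen at the start of the first reaction and five at the start of the second. The first reaction has seven modes above 2,500 cm-1 in the reactant and six at the saddle point; the second has five and five; in both the first count equals the number of bonds to hydrogen atoms; in the first reaction one bond to hydrogen breaks, C1-H1, and one such mode is missing at the saddle point; in the second reaction none breaks and none is missing. Of the two zero-point steps the modes above 2,500 cm-1 give -4.4 in the first reaction and -0.3 kcal/mol in the second, the lower in the first reaction; all other modes together give -1.8 in the first and -2.7 kcal/mol in the second. In this pair, as in 82 of 100 of its kind, the lower zero-point step is that of the reaction with a hydrogen among the atoms whose bonds form or break; here every pair of the kind is counted, whichever step leads, and only the two zero-point steps are compared. In the first reaction one stretch of a bond to hydrogen, a mode above 2,500 cm-1, is there in the reactant and not at the saddle point: that of the bond that breaks; its zero-point energy comes off the barrier; of the gap of 4.1 kcal/mol that the modes above 2,500 cm-1 put between the two zero-point steps, all other modes together close 0.9 kcal/mol again.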